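`C[CH2:2][CH2:7][O:6][CH:8]=[O:9]>>C[CH:2]=[CH2:7].[O:6]=[CH:8][OH:9]`

`FC(F)(F)[CH2:2][CH2:7][O:6][CH:8]=[O:9]>>[OH:9][CH:8]=[O:6].FC(F)(F)[CH:2]=[CH2:7]`

Each of the two reactions drawn here, read from left to right, is an ester pyrolysis (syn elimination of an acid from a carboxylic or carbonic ester).

The single change between the two structures is one group: the methyl group on C2 of the propyl member is a trifluoromethyl group in the 3,3,3-trifluoropropyl member. That group stands on C2, an atom that loses its bond to H2. Each reactant is a formate ester: propyl formate in the propyl member, 3,3,3-trifluoropropyl formate in the 3,3,3-trifluoropropyl member. In both, C7 carries the ester oxygen O6, and O9 is the carbonyl oxygen on C8. H2-O9 forms, while H2-C2 and C7-O6 break. C2-C7 rises to a double bond, O6-C8 rises to a double bond and C8-O9 drops to a single bond. At the transition state, C2, H2, O9, C8, O6 and C7 form a ring of six atoms. The products are formic acid in both members, with propene from the propyl member and 3,3,3-trifluoropropene from the 3,3,3-trifluoropropyl member.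

Both members' barriers are counted from the reactant at its lowest located minimum; the kind of energy and the medium stay the same throughout: electronic energy, in the gas phase; one set of geometries, from B3LYP-D3(BJ)/def2-SVP, serves both levels; at 1.0 kcal/mol or less a gap counts as too close to call.

At M06-2X/def2-TZVP the barrier is 56.2 kcal/mol for the propyl member and 53.1 kcal/mol for the 3,3,3-trifluoropropyl member: the 3,3,3-trifluoropropyl member has the lower one, by 3.1 kcal/mol.

The barriers at ωB97M-V/def2-TZVP are 53.7 kcal/mol for the propyl member and 50.8 kcal/mol for the 3,3,3-trifluoropropyl member; between the two lies a gap of 2.9 kcal/mol, the 3,3,3-trifluoropropyl member being the lower.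

The propyl member's barrier moves by -2.5 kcal/mol from M06-2X/def2-TZVP to ωB97M-V/def2-TZVP, the 3,3,3-trifluoropropyl member's by -2.3 kcal/mol; the gap between the two, counted as the 3,3,3-trifluoropropyl member's barrier less the propyl member's, changes from -3.1 kcal/mol to -2.9 kcal/mol, by 0.2 kcal/mol.

Among 154 counted pairs that 164 reactions of the class form, barriers move by 2.5 kcal/mol in the median, gaps by 0.3 kcal/mol, each taken without its sign; in eight of ten pairs the gap moves by 0.8 kcal/mol at most; of the 100 pairs whose gap is called at M06-2X/def2-TZVP, the order is kept at ωB97M-V/def2-TZVP by 98, turned round by none and too close to call for 2; this pair is one of those counted.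

Where a further pair of the class comes in, the gap at M06-2X/def2-TZVP carries over to ωB97M-V/def2-TZVP as it is, within 0.8 kcal/mol in eight cases of ten; a barrier by itself moves by 2.5 kcal/mol in the median, at least twice as far as a gap (0.3 kcal/mol); what is counted is how the change of level carries through a pair, not the error of either level.

Here the gap moves by 0.2 kcal/mol and so lies within the 0.8 kcal/mol that eight of ten keep; and the order stands: the lower barrier is the 3,3,3-trifluoropropyl member's at M06-2X/def2-TZVP and at ωB97M-V/def2-TZVP.

How often such an estimate holds was counted on some computed cases of the class; for further cases it may hold less often.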